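Look at what sits on the reacting atoms in the drawing: `C=[C:8](C)[O:2]O.[H]/N=[CH:4]\N>>[H]/N=[C:4](\N)[C:8](=C)C.O[OH:2]`. In the first partner, C8 carries three things: a methylene end through a double bond, a methyl group, and O2, the inner oxygen of a hydroperoxy group. In the second partner, C4 carries H4, an amino group, and a double bond to an imine nitrogen with its own hydrogen. Each reacting carbon therefore holds one atom that it gives up: O2 on C8, H4 on C4. The right-hand side shows where everything goes. C8 and C4 end up joined, with the methylene end and the methyl group on C8 and both nitrogens on C4. O2 keeps its outer oxygen, takes H4 and leaves as hydrogen peroxide. C8-C4 forms and O2-H4 forms, while C4-H4 breaks and C8-O2 breaks. The double bond to the methylene end and the double bond to the imine nitrogen appear on both sides as drawn, and no charges are drawn anywhere. In this swap the reacting atoms C8, O2, H4 and C4 form a ring of four atoms at the transition state.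

Two conventions are needed to follow it along the path. Barriers are counted from the complex of the two partners; unless something else is named they are given in electronic energy, in the gas phase, at B3LYP-D3(BJ)/def2-SVP. Also, by bond order is meant the Wiberg bond order in the IAO basis, by charge the IAO charge.

Watch C8 and H4, the two atoms that change partners. At 26% of the stretch of the path in which the bonds change the electronic energy at B3LYP-D3(BJ)/def2-SVP in the gas phase is 54.0 kcal/mol above the complex of the two partners, with C8-C4 at 2.40 Å (bond order 0.04), O2-H4 at 1.69 Å (0.05), C4-H4 at 1.07 Å (0.83), C8-O2 at 1.81 Å (0.74).

Where does the transition state lie? The transition state lies at 58% of the stretch of the path in which the bonds change. Judged by how far the bond changes have come at the transition state, 44% on average (under 40% early, over 60% late), the transition state is central; the per cent of the stretch says where it lies on the way, which is another measure.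

How high does it stand? The calculation gives a barrier of 89.7 kcal/mol in electronic energy above the complex of the two partners at B3LYP-D3(BJ)/def2-SVP in the gas phase. Beside it stands a barrier of 95.7 kcal/mol in electronic energy above the complex of the two partners at ωB97M-V/def2-TZVP//B3LYP-D3(BJ)/def2-SVP in the gas phase.

Which bond has come furthest at the transition state? C8-O2 is further along than O2-H4 at the transition state, and C8-O2 is further along than C4-H4 at the transition state. At the transition state, C8-C4 is less advanced than C8-O2. Also, at the transition state, C4-H4 is further along than C8-C4.

The path has a single stage. Do the bonds change together or one after the other? Along the path C4-H4 and O2-H4 change together. C8-O2 is half changed at 49% of the stretch of the path in which the bonds change, and C4-H4 is half changed at 58% of that stretch. O2-H4 is half changed at 62% of that stretch, and C8-C4 is half changed at 65% of that stretch.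

The bond to look at now is C8-C4, the new link between the two carbons. At 99% of the stretch of the path in which the bonds change the electronic energy at B3LYP-D3(BJ)/def2-SVP in the gas phase is 27.7 kcal/mol above the complex of the two partners, with C8-C4 at 1.74 Å (bond order 0.87), O2-H4 at 0.97 Å (0.79), C4-H4 at 1.87 Å (0.04), C8-O2 at 2.34 Å (0.04). The point at 99% of that stretch is not the path's end: its energy stands 33.1 kcal/mol above the minimum at the product end of the path. For the whole step the calculation has a reaction energy in electronic energy between the minima at the two ends of the path at B3LYP-D3(BJ)/def2-SVP in the gas phase that comes to -5.4 kcal/mol.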